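Look first at what the drawing gives you. In `C/[CH:5]=[CH:9]/[CH:3]=[CH2:7]` a methyl group sits on C5, at one end of the four-carbon chain, and C7 at the other end is a plain methylene. In `COC(=O)OC[CH:6]=[O:2]` the carbonyl carbon C6 carries a hydrogen and a methylene arm leading to the carbonate group, while O2 carries no substituent at all.

Which atoms can join? The meta pairing forms C7-C6 and C5-O2, as in `C/[CH:5]=[CH:9]/[CH:3]=[CH2:7].COC(=O)OC[CH:6]=[O:2]>>COC(=O)OC[C@@H:6]1[CH2:7][CH:3]=[CH:9][C@H:5](C)[O:2]1`. The ortho pairing forms C5-C6 and C7-O2, as in `C/[CH:5]=[CH:9]/[CH:3]=[CH2:7].COC(=O)OC[CH:6]=[O:2]>>COC(=O)OC[C@@H:6]1[C@H:5](C)[CH:9]=[CH:3][CH2:7][O:2]1`. Each pairing comes in an endo and an exo form, and those are the four paths from the same two molecules. On every path C6-O2, C5-C9 and C3-C7 drop to single bonds, C3-C9 rises to a double bond, and a ring of six atoms closes.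

What order should you look for from the structures alone? The forecaster reasoned that the methyl group on C5 would push electron density toward C7 and that C6 would be the electrophilic end of the aldehyde. The forecaster argued that the meta pairing would match nucleophilic carbon with electrophilic carbon and that the ortho pairing would be mismatched. The ortho pairing would also set the methyl group beside the carbonate arm. The forecaster expected that both meta paths would lie below both ortho paths. For the meta pair the forecaster expected that the carbonate arm in the endo form would rest over the diene and give the lowest barrier of the four. For the ortho pair the forecaster expected that the endo form would press the arm against the methyl group and give the highest barrier of the four.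

Unless something else is named, barriers are counted from the separated molecules and given in electronic energy, in the gas phase, at ωB97M-V/def2-TZVP//B3LYP-D3(BJ)/def2-SVP. The blind forecast that the barriers would rise in the order the endo meta path, the exo meta path, the exo ortho path and the endo ortho path does not hold: in rising order of the barrier in electronic energy above the separated molecules at ωB97M-V/def2-TZVP//B3LYP-D3(BJ)/def2-SVP in the gas phase: the endo meta path, 19.4 kcal/mol; the exo meta path, 20.8 kcal/mol; the endo ortho path, 23.5 kcal/mol; the exo ortho path, 25.9 kcal/mol.

Now go to the saddle points themselves. Bond orders are Wiberg bond orders in the IAO basis and charges are IAO charges, at B3LYP-D3(BJ)/def2-SVP. Where do the reacting atoms stand? In the meta pairing you find lengths of 2.01 Å for C7-C6 and 2.10 Å for C5-O2 at the transition state of the endo meta path, and next to it lengths of 2.02 Å for C7-C6 and 2.09 Å for C5-O2 at the transition state of the exo meta path. The ortho pairing has lengths of 2.05 Å for C5-C6 and 2.00 Å for C7-O2 at the transition state of the endo ortho path, beside lengths of 2.09 Å for C5-C6 and 2.00 Å for C7-O2 at the transition state of the exo ortho path. How far have the new bonds come? C7-C6 is further along than C5-O2 at the transition state of the endo meta path, and the transition state is central in all four paths.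

Set the two meta paths side by side. In the calculation, the barrier in electronic energy above the separated molecules at ωB97M-V/def2-TZVP//B3LYP-D3(BJ)/def2-SVP in the gas phase of the exo meta path lies 1.4 kcal/mol above that of the endo meta path. On this comparison, the endo meta path is favoured over the exo meta path, of the paths computed. Across the two pairings, the barrier in electronic energy above the separated molecules at ωB97M-V/def2-TZVP//B3LYP-D3(BJ)/def2-SVP in the gas phase of the endo ortho path lies 4.1 kcal/mol above that of the endo meta path.

What charge does O2 carry on each path? The calculation has it in rising order of the charge on O2 at the transition state: the endo meta path, -0.48 e, and the exo meta path, -0.47 e, about the same; the endo ortho path, -0.44 e, and the exo ortho path, -0.43 e, about the same. Does the charge on O2 at the transition state go along with the barrier?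

Among the four paths, in every pair that differs in both, the lower barrier in electronic energy above the separated molecules at ωB97M-V/def2-TZVP//B3LYP-D3(BJ)/def2-SVP in the gas phase goes with the more negative charge on O2 at the transition state; in two further pairs the barrier differs though that charge does not.

Now the reaction energies. The four paths come out in rising order of the reaction energy in electronic energy between the separate, relaxed molecules of the two sides at ωB97M-V/def2-TZVP//B3LYP-D3(BJ)/def2-SVP in the gas phase: the endo meta path, -30.4 kcal/mol; the exo meta path, -29.3 kcal/mol; the endo ortho path, -27.7 kcal/mol, and the exo ortho path, -27.0 kcal/mol, about the same. Does the reaction energy go along with the barrier?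

Among the four paths, in every pair that differs in both, the lower barrier in electronic energy above the separated molecules at ωB97M-V/def2-TZVP//B3LYP-D3(BJ)/def2-SVP in the gas phase goes with the lower reaction energy between the separate, relaxed molecules of the two sides; in one further pair the barrier differs though the reaction energy does not.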